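Reading `C[C:9]#[N+:7][CH2-:5].C[C:2](C)=[CH:3]C(F)F>>C[C:9]1=[N:7][CH2:5][C@H:3](C(F)F)[C:2]1(C)C`, the bonds to make are C9-C2 and C5-C3, and none breaks outright. As drawn, from left to right, this step is a 1,3-dipolar cycloaddition of a nitrile ylide to an alkene. The ylide is a three-atom chain. C5 is a methylene end with the formal negative charge, N7 carries the formal positive charge, and a triple bond joins N7 to C9, which bears a methyl group. The alkene has its double bond between C2 and C3. C2 bears two methyl groups; C3 bears one hydrogen and a difluoromethyl group. C9-C2 joins the methyl-bearing end of the ylide to the dimethyl carbon, and C5-C3 joins the methylene end to the carbon with the difluoromethyl group. C2-C3 drops to a single bond. New in the product is a neutral five-membered ring with one nitrogen, and the triple bond of the ylide is now a double bond within it, between C9 and N7. C2 is now a quaternary carbon, C3 is a stereocentre drawn with one configuration, and C5 is a ring methylene. The two barriers are taken from the separated molecules; one level serves throughout, B3LYP-D3(BJ)/def2-SVP in the gas phase, for geometries and harmonic frequencies too; in this class two molecules meet at the saddle point. No vibration is ever at rest; what all of them keep at absolute zero is the zero-point energy, and its change enters the barrier. A barrier of 3.4 kcal/mol with zero-point energy stands beside this step's electronic barrier of 2.4 kcal/mol: the correction is +1.0 kcal/mol. Counted over 250 of the class's steps, the correction has a median of +1.2 kcal/mol; the middle four fifths reach from +0.9 kcal/mol to +1.6 kcal/mol; the step told here lies inside that range. On a further step of the class add 1.2 kcal/mol to the electronic barrier and keep a margin of 0.4 kcal/mol: that held in at least four of five counted steps. On this step the rule predicts 3.6 kcal/mol, the calculation finds 3.4 kcal/mol, 0.2 kcal/mol away, inside the margin.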